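`[CH:1]#[N+:2][O-:4].FC(F)(F)/[N:9]=[CH:7]/c1ccccc1`

We begin at the board with a ring of five reacting atoms: C1, N2, O4, C7 and N9. The reaction as drawn is `[CH:1]#[N+:2][O-:4].FC(F)(F)/[N:9]=[CH:7]/c1ccccc1>>FC(F)(F)[N:9]1[CH:1]=[N:2][O:4][C@H:7]1c1ccccc1`. The atoms C1, N2 and O4 belong to `[CH:1]#[N+:2][O-:4]`, while N9 and C7 belong to `FC(F)(F)/[N:9]=[CH:7]/c1ccccc1`, where N9 carries the trifluoromethyl group and C7 the phenyl ring. Two bonds form, C1-N9 and O4-C7. As drawn, C1-N2 goes from a triple bond to a double bond, and N9-C7 drops to a single bond.

Now we make one change. In the chloro member, the hydrogen on C1 is replaced by chlorine, which gives `[O-:4][N+:2]#[C:1]Cl`, and the partner stays as it was. The group therefore sits directly on a reacting atom, one that acquires a new bond to N9. What does this do to the barrier? How far have the two new bonds come at each transition state? What charge does C1 carry there? And where does each step end?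

We need a convention for the energies: unless something else is named, an energy here is an electronic energy at ωB97M-V/def2-TZVP on geometries from B3LYP-D3(BJ)/def2-SVP in the gas phase, and a barrier is counted from the separated molecules. For the barrier itself, from the hydrogen member to the chloro member the barrier in electronic energy above the separated molecules at ωB97M-V/def2-TZVP//B3LYP-D3(BJ)/def2-SVP in the gas phase goes down by 5.4 kcal/mol, from 13.4 kcal/mol to 8.0 kcal/mol.

Let us look at the two transition states. The bond to ask about now is C1-N9, on the atom that carries the group, and then O4-C7 at the other end of the ring. For these bonds and the charges around them, we adopt one convention: by bond order is meant the Wiberg bond order in the IAO basis, by charge the IAO charge, at B3LYP-D3(BJ)/def2-SVP. As for position along the path, the transition state is early in both members. Across the forming bonds and the ring atoms, the two members are about the same in the mean share of their change in bond order that the two forming bonds have made, the charge on O4, the charge on N9, the charge on C7 and the synchronicity, all at the transition state.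

That leaves the atom carrying the group. At C1, the charge on C1 at the transition state of the hydrogen member, -0.08 e, is more negative than that at the transition state of the chloro member, -0.01 e.

Where does each step end? Each closes a five-membered ring, giving `FC(F)(F)N1C=NO[C@H]1c1ccccc1` and `FC(F)(F)N1C(Cl)=NO[C@@H]1c1ccccc1`. For these two endpoints, the reaction energy in electronic energy between the separate, relaxed molecules of the two sides at ωB97M-V/def2-TZVP//B3LYP-D3(BJ)/def2-SVP in the gas phase for the chloro member, -46.3 kcal/mol, is lower than that for the hydrogen member, -39.0 kcal/mol.

We finish with the two barriers from the method that supplied the geometries: the barrier in electronic energy above the separated molecules at B3LYP-D3(BJ)/def2-SVP in the gas phase for the chloro member, 3.8 kcal/mol, is lower than that for the hydrogen member, 9.5 kcal/mol.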